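What could the forecaster see, and what was hidden from it? It saw two drawn molecules, the list of bonds that change, and the method to be used. It saw no length, no energy and no bond order. The whole reaction is `C[C:9]#[CH:6].N[CH2:3][CH2:1]O>>C[CH:9]=[CH2:6].N/[CH:3]=[CH:1]\O`. To fix the names: partner A is `N[CH2:3][CH2:1]O`, which bears C1, C3, H3 and H1, and partner B is `[CH:6]#[C:9]C`, which bears C6 and C9.

What do the drawings alone tell? C1 and C3 are neighbours in partner A; C1 bears the hydroxyl group and H1, C3 bears the amino group and H3. C9 and C6 are the two carbons of the triple bond in partner B, and C9 bears the methyl group. H1-C1 breaks and C9-H1 forms. H3-C3 breaks and C6-H3 forms. C1-C3 rises to a double bond. C9-C6 drops to a double bond. The six reacting atoms, four carbons and two hydrogens, form a ring of six atoms at the transition state.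

From this the forecaster reasoned that both hydrogens would cross in a single cyclic event that needs no separation of charge. It expected a high barrier, since two strong bonds to hydrogen would have to be stretched at once with scant help from polarity. The forecaster thought that the lone pairs on nitrogen and oxygen would weaken those two bonds and would stabilise the new double bond of the product, so that the step should release energy. For the geometry it expected the forming bonds to be well extended and the breaking bonds to be moderately stretched. The forecaster concluded that the transition state should lie near the middle of the path.

What has to be known to test the geometry? The place to begin is the bond from the methyl-bearing carbon to its incoming hydrogen, for which the optimised structure has C9-H1 at 1.34 Å at the transition state. On that distance, the forecast of 1.55 Å for C9-H1 was 0.21 Å too long. Where does this bond end up? The path closes with C9-H1 at 1.10 Å at the product end of the path.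

Next comes the bond that the amino-bearing carbon gives up. It sets out as H3-C3 at 1.10 Å at the reactant end of the path, and at the saddle point the calculation finds H3-C3 at 1.27 Å at the transition state. The forecast of 1.38 Å for H3-C3 was 0.11 Å too long, which counts as a hit. The other two distances complete the ring: C6-H3 at the transition state, 1.51 Å, is longer than H1-C1, 1.36 Å.

Lengths are one measure; how far has each bond changed in its bonding? A convention is needed here: by bond order is meant the Wiberg bond order in the IAO basis, by charge the IAO charge, at B3LYP-D3(BJ)/def2-SVP. For the pair that hands over H1, at the transition state, H1-C1 and C9-H1 are about equally far along. For the pair that hands over H3, H3-C3 and C6-H3 are about equally far along at the transition state. Over all of them, on average the four forming and breaking bonds stand at 43% of their change in bond order at the transition state. As to where the saddle point stands on the path, the blind forecast that the transition state would be central holds: the transition state is central.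

Does charge move between the molecules? In the computed structure partner A has given up 0.17 e of charge at the transition state.

What remains is the height of the climb, and before it the way of counting: energies are given in electronic energy at ωB97M-V/def2-TZVP//B3LYP-D3(BJ)/def2-SVP in the gas phase, unless something else is named, and a barrier is counted from the separated molecules. The two sides of the reaction are separated by a reaction energy of -17.2 kcal/mol in electronic energy between the separate, relaxed molecules of the two sides at ωB97M-V/def2-TZVP//B3LYP-D3(BJ)/def2-SVP in the gas phase. The saddle point stands for a barrier in electronic energy above the separated molecules at ωB97M-V/def2-TZVP//B3LYP-D3(BJ)/def2-SVP in the gas phase that comes to 49.1 kcal/mol. Against that height, the blind forecast of 44.0 kcal/mol for the barrier in electronic energy above the separated molecules at ωB97M-V/def2-TZVP//B3LYP-D3(BJ)/def2-SVP in the gas phase was 5.1 kcal/mol too low.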